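The forecaster saw two drawn structures, the list of bonds that change, and the name of the method and the medium; it saw no energy, no length and no bond order. The reactant `C/[N:7]=[CH:3]\[C:2](N)=[O:4]` is an open chain. Its atoms N7, C3, C2 and O4 stand in a row, N7 carries a methyl group, and C2 carries an amino group and is doubly bonded to O4. The labelled form is `C/[N:7]=[CH:3]\[C:2](N)=[O:4]`. The product `C[n:7]1[cH:3][c:2](N)[o:4]1` is a ring of four atoms in which N7 and O4 are neighbours. Only one new bond is needed, N7-O4 forms, and the two ends of the chain are thereby joined. In the drawings the double bonds shift around the chain in the same step.

The forecaster reasoned that the chain closes as a heterodiene whose two ends are the imine nitrogen and the carbonyl oxygen. It thought that the product would be poor in energy, since the small ring with two adjacent heteroatoms should be costly and the new nitrogen-oxygen bond should be weak. The forecaster argued that the delocalization across the imine and the amide carbonyl would be lost on closure. In the forecaster's view the amino group would give little help once it stands on the ring. The step was therefore expected to be strongly endothermic. From this the forecaster inferred that the transition state should lie toward the product side, with the ring partly closed. The barrier was expected to exceed that of closing a plain carbon diene, because the forecaster assumed that an uphill term would stand in place of a driving force. The forecaster concluded that the distance between the two ends at the saddle point should be short, since it pictured a short final bond and a late saddle point.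

Geometry comes before energy. At the saddle point the reacting atoms form a ring of four atoms, and the optimised structure has N7-O4 measuring 1.86 Å at the transition state. On this distance, the forecast of 1.85 Å for N7-O4 came out 0.01 Å too short, which counts as a hit. For reference, the closed ring shows N7-O4 measuring 1.48 Å at the product end of the path.

How far the bonds have come is a question of bond orders, and here charges are IAO charges and bond orders are Wiberg bond orders in the IAO basis. The saddle point has N7-O4 with a bond order of 0.59 at the transition state, and the chain beside it shows C3-N7 with a bond order of 1.19, C2-C3 with a bond order of 1.41 and C2-O4 with a bond order of 1.23. Along the path the bonds change in one stage. For the new bond, N7-O4 has covered 61% of the way to its product bond order at the transition state. The blind forecast that the transition state would be late holds: this is a late transition state.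

The charges of the two ends can be followed as well. The open chain starts with N7 with a charge of -0.21 e at the reactant end of the path and O4 with a charge of -0.48 e. The saddle point carries N7 with a charge of -0.04 e at the transition state and O4 with a charge of -0.42 e.

Energy is the remaining question, and what follows is electronic energy at B3LYP-D3(BJ)/def2-SVP in the gas phase wherever nothing else is named, with each barrier counted from the minimum at the reactant end of the path. Between open chain and ring the calculation finds a 71.4 kcal/mol reaction energy in electronic energy between the minima at the two ends of the path at B3LYP-D3(BJ)/def2-SVP in the gas phase. The climb to the saddle point comes out as a barrier of 86.5 kcal/mol in electronic energy above the minimum at the reactant end of the path at B3LYP-D3(BJ)/def2-SVP in the gas phase. As to its height, the blind forecast of 52.0 kcal/mol for the barrier in electronic energy above the minimum at the reactant end of the path at B3LYP-D3(BJ)/def2-SVP in the gas phase came out 34.5 kcal/mol too low.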